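Let us start with what sits on the reacting atoms, reading straight from the structures: `[CH:5]#[N+:2][NH-:4].[CH2:8]=[O:7]>>[CH:5]1=[N:2][NH:4][CH2:8][O:7]1`. What do you find on them? Hydrogen and nothing else. You will see no alkyl group, no aryl group and no ring on either molecule. On the left you have a chain of three heavy atoms, C5, N2 and N4. C5 bears one hydrogen and is joined to N2 by a triple bond. N4 bears one hydrogen and is joined to N2 by a single bond. N2 bears no hydrogen and carries a formal plus charge, while N4 carries a formal minus charge. Beside this chain stands formaldehyde, with two hydrogens on C8, none on O7, and a double bond between those two atoms. That makes five heavy atoms in all, and every one of them reacts.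

The step drawn here, read from left to right, is a 1,3-dipolar cycloaddition of a nitrile imine to a carbonyl group.

Which atoms meet? The two ends of the chain, C5 and N4, each take one atom of the carbonyl group. C5 takes the oxygen: C5-O7 forms. N4 takes the carbon: N4-C8 forms. What of the bonds already there? C5-N2, triple on the left, is drawn as a double bond on the right. O7-C8 drops to a single bond. Do any hydrogens move? None does: each stays on the atom that bears it on the left. And the formal charges? They are gone from the drawing. What you have on the right, then, is a neutral ring of five atoms, closed by the two new bonds, where C5 now bears an oxygen, N4 a carbon, and C8 both an oxygen and a nitrogen.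

Electronic energies in the gas phase, barriers from the separated molecules; both levels on geometries from B3LYP-D3(BJ)/def2-SVP. 3.2 kcal/mol at B3LYP-D3(BJ)/def2-SVP, 4.5 kcal/mol at ωB97M-V/def2-TZVP: this step's barrier moves by +1.3 kcal/mol between the two. For that change the class's median is +2.4 kcal/mol over 35 steps computed alike; eight of ten lie between +1.5 kcal/mol and +4.5 kcal/mol; this step lies under the lower end of that span. In eight of ten or more of these steps the class's median, added to the barrier at B3LYP-D3(BJ)/def2-SVP, gave the barrier at ωB97M-V/def2-TZVP to within 2.1 kcal/mol: on a next step of the class computed alike allow for that much. For this step the sum is 5.6 kcal/mol and the barrier at ωB97M-V/def2-TZVP 4.5 kcal/mol: 1.1 kcal/mol apart, within the allowance; that allowance is the span's longer side: a step can lie beyond the nearer end of the span and within the allowance; taken as it is, the barrier at B3LYP-D3(BJ)/def2-SVP misses that at ωB97M-V/def2-TZVP by 1.3 kcal/mol; this step is one of the 35 steps counted.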